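Which bonds have to be made and broken when this substituted furan turns into its bicyclic isomer, and how high is the barrier?

Take the drawing: `C[c:1]1o[cH:3][c:6](O)[c:4]1N>>C[C@@:1]12O[C@@H:3]1[C:6](O)=[C:4]2N`. This step is classed by the bonds that change in it: a carbon-carbon bond forms, an aromatic carbon-carbon bond becomes a double bond, two aromatic carbon-carbon bonds become single bonds and two aromatic carbon-oxygen bonds become single bonds; the other members are steps that start from one molecule, taken from a public data set and computed anew, that share this pattern. Membership goes by the changing bonds and by which of them share an atom, not by what else the molecule bears; the largest member has 10 non-hydrogen atoms.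

One bond has to be made: C1-C3, between the two ring carbons bonded to the ring oxygen. None has to be broken outright. C6-C3 drops to a single bond, C1-C4 drops to a single bond, and C6-C4 rises to a double bond. The reactant is a five-membered aromatic ring of C1, the oxygen, C3, C6 and C4. C1 carries a methyl group and C3 a hydrogen, while C6 bears a hydroxyl group and C4 an amino group. In the product, the new C1-C3 bond closes a three-membered ring of C1, C3 and the oxygen, and a four-membered carbon ring of C1, C3, C6 and C4; the two rings share that bond. C1 now bears the methyl group, the oxygen, C3 and C4, and C3 bears its hydrogen, the oxygen, C1 and C6.

Both barriers count from the minimum at the reactant end of the path, at B3LYP-D3(BJ)/def2-SVP in the gas phase, with geometries and harmonic frequencies of that level; in this class one molecule passes through the saddle point. At absolute zero the vibrations still hold energy, the zero-point energy; its change up to the saddle point corrects the electronic barrier. A correction of -2.5 kcal/mol leads from this step's barrier of 93.4 kcal/mol in electronic energy to 90.9 kcal/mol with zero-point energy. Over 57 counted steps of the class: a median correction of -2.8 kcal/mol, -3.2 kcal/mol to -2.1 kcal/mol for four in five; this step's correction lies inside that range. With only the electronic barrier of a further step in hand: take off 2.8 kcal/mol, keep 0.7 kcal/mol as margin; at least four of five counted steps lay inside. What the median correction gives here, 90.6 kcal/mol, misses the computed 90.9 kcal/mol by 0.3 kcal/mol: inside the margin.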